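Which bonds have to be made and broken in `C/[N:7]=[N+:3](\C)[N-:9]c1ccccc1F.Cl[C:4]#[CH:8]>>C[N:7]1[N:3](C)[N:9](c2ccccc2F)[C:4](Cl)=[CH:8]1`, and what do you make of N7-C8 and N9-C4? The step drawn here, read from left to right, is a 1,3-dipolar cycloaddition of an azimine to an alkyne.

Read the left side with me. You have two molecules there. One is an open chain of three nitrogens, with N7, N3 and N9 in a row. N7 carries a methyl group and is double-bonded to N3. N3 carries the other methyl group and a formal positive charge. N9 carries the formal negative charge and a phenyl ring, and that ring has a fluorine on the carbon next to the one bonded to N9. The other molecule is chloroethyne: C4 carries the chlorine, C8 carries the hydrogen, and a triple bond joins them.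

What is new on the right? N7-C8 forms, joining the methyl-bearing end of the nitrogen chain to the hydrogen-bearing carbon. N9-C4 forms, joining the aryl-bearing nitrogen to the chlorine-bearing carbon. What is gone? No bond breaks outright. N7-N3 drops to a single bond, and C8-C4 drops to a double bond.

And what do you have on the right? You have one neutral molecule, a five-membered ring with no formal charge on any atom. Its ring atoms run N7, N3, N9, C4, C8.

Reaction energies are differences between the separate, relaxed molecules of the two sides; only the level of the energy changes: the geometries are those of B3LYP-D3(BJ)/def2-SVP; all energies are electronic energies in the gas phase. From B3LYP/def2-SVP to B3LYP-D3(BJ)/def2-SVP this step's reaction energy goes from -53.1 kcal/mol to -61.5 kcal/mol: a shift of -8.4 kcal/mol. For this class (413 counted steps), the same change of level shifts the reaction energy by -8.1 kcal/mol in the median, by -9.8 kcal/mol to -6.8 kcal/mol in eight of ten; this step is among those counted and lies inside that span. On a further step of the class, the estimate of the reaction energy at B3LYP-D3(BJ)/def2-SVP is the value at B3LYP/def2-SVP less 8.1 kcal/mol; the margin is 1.7 kcal/mol, as far as that span reaches from the median; such a margin covers the move from one level to the other and says nothing of the error left at the second. On this step: -53.1 kcal/mol less 8.1 kcal/mol gives -61.2 kcal/mol, against -61.5 kcal/mol at B3LYP-D3(BJ)/def2-SVP, a gap of 0.3 kcal/mol, inside the margin.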